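`C[CH:9]=[CH2:1].NN(N)[CH:5]=O`

C1-C5, C9-H5 and C5-H5 are the bonds to make and break in `C[CH:9]=[CH2:1].NN(N)[CH:5]=O>>C[CH2:9][CH2:1][C:5](=O)N(N)N`. This step is classed by the bonds that change in it: a carbon-carbon bond forms, a carbon-hydrogen bond forms, a carbon-hydrogen bond breaks and a carbon-carbon double bond becomes a single bond; the other members are steps that start from two molecules, taken from a public data set and computed anew, that share this pattern. In the steps of one class the same bonds change and the same ones share an atom; the members have at most 10 non-hydrogen atoms.

The alkene `[CH2:1]=[CH:9]C` is propene: C1 is its terminal methylene end, and C9 is the inner alkene carbon, carrying one hydrogen and the methyl group. The other molecule, `NN(N)[CH:5]=O`, is a formyl compound. Its carbon C5 bears a double-bonded oxygen, the hydrogen H5 and a nitrogen, and that nitrogen carries two amino groups. The C5-H5 bond breaks, and its two atoms end up on opposite ends of the alkene. H5 goes to C9, where the C9-H5 bond forms. C5 goes to the terminal carbon, where the new bond C1-C5 forms. The C1-C9 double bond drops to a single bond. At the saddle point the reacting atoms C1, C9, H5 and C5 form a ring of four atoms. New in the product, `C[CH2:9][CH2:1][C:5](=O)N(N)N`, is a straight chain of four carbons ending in the carbonyl carbon C5: C1 is now a methylene group between C9 and C5, C9 is a methylene group bearing the former H5 beside the methyl group, and C5 bears C1 where H5 stood.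

Gas phase, electronic energies, barriers from the separated molecules; the geometries come from B3LYP-D3(BJ)/def2-SVP. This step's barrier is 69.8 kcal/mol at B3LYP/def2-SVP and 64.2 kcal/mol at B3LYP-D3(BJ)/def2-SVP: it moves by -5.6 kcal/mol. Over 86 steps of the class, computed alike, that change has a median of -5.7 kcal/mol; its middle eight tenths run from -7.4 kcal/mol to -4.2 kcal/mol: this step lies inside that span. The barrier at B3LYP-D3(BJ)/def2-SVP of a next step computed alike is estimated by its barrier at B3LYP/def2-SVP with the class's median added, give or take 1.7 kcal/mol: in the class itself that held for eight of ten or more of the steps. 5.6 kcal/mol is this step's miss with nothing added, 0.1 kcal/mol its miss with the median added (69.8 kcal/mol gives 64.1 kcal/mol, against 64.2 kcal/mol at B3LYP-D3(BJ)/def2-SVP); the second is within the allowance. This step is one of the 86 steps counted.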